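What happens to the atoms in this step, and how far does its barrier depend on the calculation behind it?

Let us start from the drawing: `N#Cc1ccc(N2C[C:3](=[O+:8][O-:7])C2)cc1>>N#Cc1ccc(N2C[C:3]3(C2)[O:8][O:7]3)cc1`. As drawn, from left to right, this step is a closure of a carbonyl oxide to a dioxirane.

A four-membered ring of three carbons and one nitrogen carries everything that reacts. C3 is the ring carbon opposite the nitrogen, with a methylene group on each side and no hydrogen of its own. The ring nitrogen bears a benzene ring, and that benzene ring has a cyano group at the position opposite the nitrogen. Outside the ring, C3 is doubly bonded to O8, which carries the formal positive charge. O8 is singly bonded to O7, which carries the formal negative charge.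

Now read across the arrow. The C3-O7 bond forms, and C3-O8 drops to a single bond. The formal charges are gone from the drawing. New in the product is a three-membered ring. It is made of C3, O8 and O7, and C3 now bears both oxygens.

Counted from the reactant at its lowest located minimum: electronic energies, gas phase, geometries from B3LYP-D3(BJ)/def2-SVP throughout. From M06-2X/def2-TZVP to ωB97M-V/def2-TZVP this step's barrier goes from 18.8 kcal/mol to 16.0 kcal/mol: by -2.8 kcal/mol. In its class 32 steps are computed alike, median move -2.5 kcal/mol; eight of ten are found in the span from -2.8 kcal/mol to -2.3 kcal/mol: this step lies at the lower edge of that span. For a next step computed alike expect the barrier at ωB97M-V/def2-TZVP within 0.3 kcal/mol of its barrier at M06-2X/def2-TZVP plus the class's median: in eight of ten cases or more a counted step stayed within the allowance. By themselves this step's two barriers differ by 2.8 kcal/mol; with the median added the sum reads 16.3 kcal/mol and misses by 0.3 kcal/mol: within the allowance. This step is not among the 32 steps counted.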